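`O=[S:1]1(=O)[CH2:8][C:3](c2cccc(Cl)c2)=[C:2](C(F)(F)F)[CH2:5]1`

What becomes of C8-S1 and C5-S1, the two carbon-sulfur bonds that have to break, in `O=[S:1]1(=O)[CH2:8][C:3](c2cccc(Cl)c2)=[C:2](C(F)(F)F)[CH2:5]1>>O=[S:1]=O.FC(F)(F)[C:2]([C:3](c1cccc(Cl)c1)=[CH2:8])=[CH2:5]`?

The step drawn here, read from left to right, is a cheletropic loss of sulfur dioxide from a 3-sulfolene to a diene.

What is the molecule on the left? It is a neutral ring of five atoms, one sulfur and four carbons. The sulfur carries two oxygen atoms, each drawn with a double bond.

How are the ring atoms joined? S1 is bonded to C8 and to C5, both methylene carbons. C8 is bonded to C3, C5 is bonded to C2, and a double bond joins C3 and C2.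

What sits at these carbons? C3 bears a phenyl ring with a chlorine meta to the point of attachment, and C2 bears the trifluoromethyl group. The two methylene carbons therefore have different neighbours: C8 stands next to the aryl-bearing C3, and C5 stands next to C2 with its trifluoromethyl group.

What stands on the right? There are two separate neutral molecules. One is sulfur dioxide, made of S1 and its two oxygen atoms, with no bond to carbon. The other is the open-chain diene, a chain of four carbons in the sequence C8, C3, C2, C5. C8 and C5 are its methylene ends, and C3 and C2 are its inner carbons.

Which bonds are gone, and which have changed? C8-S1 and C5-S1 are lost. C8-C3 rises to a double bond, and C2-C5 rises to a double bond. C3-C2 drops to a single bond. No pair of atoms is bonded on the right that was unbonded on the left.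

Each reaction energy is taken between the separate, relaxed molecules of the two sides; the energies are electronic, in the gas phase; the geometries come from B3LYP-D3(BJ)/def2-SVP and stay the same at both levels. At B3LYP/def2-SVP this step's reaction energy is 1.0 kcal/mol; at B3LYP-D3(BJ)/def2-SVP it is 7.7 kcal/mol; the shift is +6.7 kcal/mol. For this class (493 counted steps), the shift has its median at +7.6 kcal/mol; +6.3 kcal/mol to +10.1 kcal/mol holds eight of ten; among those counted, this step lies inside that span. For a further step of this class, the class's rule gives its reaction energy at B3LYP-D3(BJ)/def2-SVP as the one at B3LYP/def2-SVP plus 7.6 kcal/mol, with a margin of 2.5 kcal/mol, that span's farthest reach from its median; such a margin covers the move from one level to the other and says nothing of the error left at the second. This step by the rule: 1.0 kcal/mol plus 7.6 kcal/mol comes to 8.6 kcal/mol; the value computed at B3LYP-D3(BJ)/def2-SVP is 7.7 kcal/mol, a gap of 0.9 kcal/mol, inside the margin. With the geometries unchanged, a better level, ωB97M-V/def2-TZVP, gives this step a reaction energy of +16.2 kcal/mol.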